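In `C[Se][C@H]1C[C@:5]2(C)[N:2]=[CH:3][C@H:9]1[N:4]=[N:8]2>>C[Se][C@H]1C[C:5](C)=[N:2][CH:3]=[CH:9]1.[N:4]#[N:8]`, two bonds have to break: C5-N8 and N4-C9. As drawn, from left to right, this step is a retro-Diels-Alder loss of dinitrogen from the bicyclic adduct of an azine and an alkene. In the reactant `C[Se][C@H]1C[C@:5]2(C)[N:2]=[CH:3][C@H:9]1[N:4]=[N:8]2`, C5 and C9 are the two bridgeheads, and three bridges of two atoms each run between them. One bridge is N2 and C3, joined by a double bond. A second is N4 and N8, also joined by a double bond. The third is a methylene group attached to C5 and a carbon attached to C9 that bears the methylselenyl group. C5 also carries a methyl group.

No pair of atoms that is apart in the reactant becomes bonded in the products, so the remaining changes concern bonds that already exist. N4 and N8 leave as `[N:4]#[N:8]`, in which N8-N4 is a triple bond. In the bridge that stays, C5-N2 rises to a double bond, C9-C3 rises to a double bond, and C3-N2 drops to a single bond. What stays behind, `C[Se][C@@H]1[CH:9]=[CH:3][N:2]=[C:5](C)C1`, is a six-membered ring. C5 has two nitrogen neighbours in the reactant, N2 and N8, and keeps only N2. C9 has one nitrogen neighbour, N4, and keeps none. C3 stands between N2 and C9 on both sides of the reaction, and C5 keeps its methyl group and its methylene neighbour.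

Three questions are open. How high is the barrier? Where along the path does the transition state lie? And do C5-N8 and N4-C9 change together or one after the other?

In what comes next, the bond orders are of Wiberg's kind, in the IAO basis. As for the energies, barriers are counted from the minimum at the reactant end of the path; unless something else is named they are given in electronic energy, in the gas phase, at B3LYP-D3(BJ)/def2-SVP.

The place to look at the start of the stretch is the pair of bonds that tie N4 and N8 to the bridgeheads. 1% into the stretch of the path in which the bonds change, the electronic energy at B3LYP-D3(BJ)/def2-SVP in the gas phase stands at 1.1 kcal/mol above the minimum at the reactant end of the path; C5-N8 is 1.57 Å long (bond order 0.86), N4-C9 is 1.57 Å long (0.88).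

Next in view is the top of the climb. The calculation gives the climb a 6.5 kcal/mol barrier in electronic energy above the minimum at the reactant end of the path at B3LYP-D3(BJ)/def2-SVP in the gas phase, with a 10.1 kcal/mol barrier in electronic energy above the minimum at the reactant end of the path at ωB97M-V/def2-TZVP//B3LYP-D3(BJ)/def2-SVP in the gas phase beside it. As for its place, the transition state comes at 26% of the stretch of the path in which the bonds change. Judged by how far the bond changes have come, the transition state is early.

Now the two breaking bonds can be set side by side at that saddle point. At the transition state, N4-C9 and C5-N8 are about equally far along. The same comparison can be made over the whole stretch. Along the path N4-C9 and C5-N8 change together. C5-N8 reaches half of its change at 34% of the stretch of the path in which the bonds change, and N4-C9 reaches half of its change at 34% of that stretch. Along the path the bonds change in one stage.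

The two lengths and their bond orders are worth reading again on the far side of the transition state, along with the energy of the molecule there. 76% into the stretch of the path in which the bonds change, the electronic energy at B3LYP-D3(BJ)/def2-SVP in the gas phase stands at 15.0 kcal/mol below the minimum at the reactant end of the path; C5-N8 is 2.28 Å long (bond order 0.10), N4-C9 is 2.33 Å long (0.10). At 76% of that stretch the path is not yet at its end: the energy there lies 23.7 kcal/mol above the minimum at the product end of the path. The calculation gives the whole step a reaction energy of -38.7 kcal/mol in electronic energy between the minima at the two ends of the path at B3LYP-D3(BJ)/def2-SVP in the gas phase.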